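`CCOC(=O)[CH2:7][C:5](=O)[CH:1]=[N+:3]=[N-:8]`

How high is the barrier for this diazo ketone to lose nitrogen and rearrange, and how firmly does that figure stand from one setting to the next?

Start with the atoms. C1 carries one hydrogen and the diazo group, with N3 bound to C1 and N8 at the end of the chain. N3 bears the formal positive charge and N8 the formal negative charge. C1 is bonded to C5, a ketone carbon with its oxygen. C5 also bears C7, a methylene carbon, and C7 carries the ethyl ester group. So the chain reads ester group, C7, C5, C1, diazo group. The reaction as drawn is `CCOC(=O)[CH2:7][C:5](=O)[CH:1]=[N+:3]=[N-:8]>>CCOC(=O)[CH2:7][CH:1]=[C:5]=O.[N:3]#[N:8]`.

Now read the two sides atom by atom. On the right, the two nitrogens have left as a free molecule, `[N:3]#[N:8]`. C1 carries no nitrogen in the product, so C1-N3 breaks. N3-N8, drawn double in the reactant, rises to a triple bond. C7 stands on C5 in the reactant and on C1 in the product: C7-C1 forms and C7-C5 breaks. The methylene carbon with its ester group thus passes from C5 to its neighbour C1. C5 keeps its oxygen, and C5-C1 rises to a double bond. The product `CCOC(=O)[CH2:7][CH:1]=[C:5]=O` is a ketene: C1 is doubly bonded to C5, and C5 is doubly bonded to its oxygen. All of this belongs to one step, with one saddle point between the reactant and the two products. How high that saddle point stands is the next question.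

Each number in a solvent rests on single points at the gas-phase geometries, in electronic energy at B3LYP-D3(BJ)/def2-SVP, and is set against the gas phase; the barrier is counted from the minimum at the reactant end of the path; up to 0.5 kcal/mol counts as about the same. The calculation finds a barrier of 48.2 kcal/mol in the gas phase. In the conductor-like model acetonitrile lowers the barrier by 0.5 kcal/mol and toluene lowers it by 0.3 kcal/mol: both count as about the same as in the gas phase. In SMD acetonitrile raises the barrier by 0.1 kcal/mol and toluene raises it by 0.7 kcal/mol: the first counts as about the same as in the gas phase. The ester carbonyl carbon stays bonded to C7 on both sides of the arrow. The two continuum models part most for toluene: SMD gives a barrier 1.0 kcal/mol higher than the conductor-like model. By charge is meant the IAO charge. The labelled atoms are the diazo carbon C1, the ketone carbon C5, the methylene carbon C7 and the two diazo nitrogens N3 and N8; at them C7-C1 forms, C7-C5 breaks, C1-N3 breaks, C5-C1 rises to a double bond and N3-N8 rises to a triple bond. At the transition state the labelled atoms bear 0.35 e less charge, signs aside, than at the reactant end of the path. Of every 100 steps computed alike whose labelled atoms bear over 0.10 e less charge, signs aside, at the transition state, acetonitrile in the conductor-like model lowers the barrier in 31, leaves it about the same in 35 and raises it in 34: this step is one of the 35 with about the same barrier; in SMD acetonitrile leaves this step's barrier about the same. On the same geometries the more reliable ωB97M-V/def2-TZVP gives this step a gas-phase barrier of 37.1 kcal/mol.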